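How high is the barrier for this step, and what does its transition state look like?

Look first at what sits around the reacting atoms in the drawn step: `C1CCC[N:1]([CH2:7]Cn2c3ncnc(N4CCCC4=O)c3cn2)C1.O=C1[N:8]([O:9])C(c2ccccc21)=O>>C(n1ncc2c1ncnc2N1CCCC1=O)[CH:7][N:1]1CCCCC1.c1c2c(C(=O)[N:8]([OH:9])C2=O)ccc1`. In the substrate, C7 carries H7. C7 is also bonded to N1 of the piperidine ring and to a methylene group, and that methylene joins a ring nitrogen of the fused bicycle. In the phthalimide oxyl, O9 sits on N8, and N8 lies between the two carbonyl groups. Between the two sides, H7-O9 forms and C7-H7 breaks. The reaction is a hydrogen atom transfer to the phthalimide N-oxyl radical.

What would one expect from these structures? The forecaster was given the drawings, the changing bonds, the method and what was asked, and no number. The forecaster reasoned that the lone pair on N1 would stabilise the carbon radical at C7. It expected the breaking bond to be fairly weak. It expected a relatively weak new bond to oxygen too, and it judged the step to be close to thermoneutral. The forecaster argued that the electrophilic oxyl oxygen should draw charge from the amine side and help the transfer. The forecaster thought the fused ring system would weaken that help a little. It reasoned that the partners would partly give up their binding to each other, and that an electronic barrier should come out somewhat above an effective one. The forecaster expected a roughly central transition state. It assumed that bonds to oxygen would be intrinsically shorter, and it pictured H7-O9 as the shorter of the two partial bonds.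

Now the transition state itself. The optimised structure shows lengths of 1.33 Å for H7-O9 and 1.27 Å for C7-H7 in the transition structure. The forecast of 1.23 Å for H7-O9 was 0.10 Å too short. The guess of 1.28 Å for C7-H7 proved 0.01 Å too long. For comparison, the two outer pictures have a C7-H7 length of 1.10 Å at the reactant end and H7-O9 at 0.99 Å at the product end of the path. The bond from C7 to the piperidine nitrogen shows C7-N1 measuring 1.45 Å at the reactant end, C7-N1 at 1.39 Å in the transition state and C7-N1 at 1.37 Å at the product end of the path. On the oxyl side, the calculation gives N8-O9 measuring 1.25 Å in the path's first minimum, N8-O9 at 1.32 Å in the transition structure and N8-O9 at 1.36 Å at the path's end.

So how high is the step? Gas-phase electronic energy is meant, measured from the two partners' complex. Both geometries and energies were produced by OrbMol v2 (a neural network potential). The potential mimics ωB97M-V/def2-TZVPD. A small network taught on related steps at the potential's target DFT level corrected each electronic energy. This step has a barrier of 16.4 kcal/mol. The blind forecast of 9.0 kcal/mol for the barrier was 7.4 kcal/mol too low. For the balance between the two sides, the computed figure is a 5.0 kcal/mol reaction energy between the path's two minima, the products staying together as one complex. At this level and between these minima, the step is more uphill than the forecaster's guess of close to thermoneutral. The barrier is counted from one conformer and arrangement of the partners, and a lower one may exist. Zero-point energy is missing from the electronic energies, while a hydrogen moves in this step.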